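`Clc1cccc(/[CH:4]=[CH:1]/[O:8][CH2:2][CH:9]=[CH2:3])c1`

A: Start with the bonds. C4-C3 forms, and O8-C2 breaks. That is what turns `Clc1cccc(/[CH:4]=[CH:1]/[O:8][CH2:2][CH:9]=[CH2:3])c1` into `Clc1cccc([C@H:4]([CH2:3][CH:9]=[CH2:2])[CH:1]=[O:8])c1`.

B: And the bonds between those ends?

A: Read them off the drawings. C1-O8 rises to a double bond, and C2-C9 rises to a double bond. C4-C1 drops to a single bond, and C9-C3 drops to a single bond. The aldehyde group of the product holds C1 and O8, and the allyl group now hangs on C4 through C3.

B: So the allyl group is turned end for end. What shape do the reacting atoms take at the saddle point?

A: There they form a ring of six atoms, a chair. The chlorophenyl group stays on C4 throughout and changes no bond of its own.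

B: Where was that geometry found?

A: At B3LYP-D3(BJ)/def2-SVP, in the gas phase. The saddle point and the minima on both sides were optimised there, and every other level is a single point on those structures.

B: Then my questions are these. How high is the barrier at the geometry's own level? What do the other two levels make of the same structures? Before any energy, state your convention.

A: Gladly: barriers are counted from the reactant at its lowest located minimum; unless something else is named they are given in electronic energy, in the gas phase, at B3LYP-D3(BJ)/def2-SVP.

B: Go on, the geometry's own level to begin with.

A: For this level the calculation finds a barrier of 26.1 kcal/mol in electronic energy above the reactant at its lowest located minimum at B3LYP-D3(BJ)/def2-SVP in the gas phase.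

B: Now keep that functional and exchange the basis set.

A: The single points then yield a barrier of 24.4 kcal/mol in electronic energy above the reactant at its lowest located minimum at B3LYP-D3(BJ)/6-31G(d)//B3LYP-D3(BJ)/def2-SVP in the gas phase.

B: And the third level?

A: It comes out as a barrier of 31.8 kcal/mol in electronic energy above the reactant at its lowest located minimum at ωB97X-D/def2-TZVP//B3LYP-D3(BJ)/def2-SVP in the gas phase.

B: What of the reaction energies, in the same order?

A: The geometry's own level has a reaction energy of -13.7 kcal/mol in electronic energy between the separate, relaxed molecules of the two sides at B3LYP-D3(BJ)/def2-SVP in the gas phase. Next stands a reaction energy of -14.2 kcal/mol in electronic energy between the separate, relaxed molecules of the two sides at B3LYP-D3(BJ)/6-31G(d)//B3LYP-D3(BJ)/def2-SVP in the gas phase. The third computed value is a reaction energy of -15.9 kcal/mol in electronic energy between the separate, relaxed molecules of the two sides at ωB97X-D/def2-TZVP//B3LYP-D3(BJ)/def2-SVP in the gas phase.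

B: How does each barrier stand against that of the geometry's own level?

A: Taking the other basis set: in electronic energy in the gas phase, the change from B3LYP-D3(BJ)/def2-SVP to B3LYP-D3(BJ)/6-31G(d)//B3LYP-D3(BJ)/def2-SVP lowers the barrier, counted from the reactant at its lowest located minimum, by 1.8 kcal/mol.

B: And the remaining level?

A: In electronic energy in the gas phase, the change from B3LYP-D3(BJ)/def2-SVP to ωB97X-D/def2-TZVP//B3LYP-D3(BJ)/def2-SVP raises the barrier, counted from the reactant at its lowest located minimum, by 5.6 kcal/mol.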